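Let us begin with what the board shows. The diene `[CH2:6]=[CH:3][C:4](=[CH2:1])OC` carries a methoxy group on C4, one of its two inner carbons, and its ends are the methylene carbons C1 and C6. The other partner, `[CH2:5]=[CH:8][N+](=O)[O-]`, carries a nitro group on C8, and its second carbon, C5, is a bare methylene end.

Each end of the diene has to find one carbon of the partner, and that gives us a fork. On the meta route C6-C5 and C1-C8 form, as in `CO[C:4]([CH:3]=[CH2:6])=[CH2:1].O=[N+]([O-])[CH:8]=[CH2:5]>>CO[C:4]1=[CH:3][CH2:6][CH2:5][C@@H:8]([N+](=O)[O-])[CH2:1]1`. On the para route C6-C8 and C1-C5 form, as in `CO[C:4]([CH:3]=[CH2:6])=[CH2:1].O=[N+]([O-])[CH:8]=[CH2:5]>>CO[C:4]1=[CH:3][CH2:6][C@@H:8]([N+](=O)[O-])[CH2:5][CH2:1]1`. On both routes C3-C4 rises to a double bond, while C6-C3, C4-C1 and C5-C8 each drop to a single bond. Each route then splits by name into endo and exo, with the same bonds changing. We have four paths to follow: exo meta, exo para, endo meta and endo para.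

From the structures alone, what should we look for? The forecaster reasoned that the methoxy group would push electron density onto C1 at the end of its own double bond. It reasoned that the nitro group would withdraw from C8 and leave C5 as the most electrophilic carbon. The forecaster argued that the para pairing of C1 with C5 would be the best match. The meta pairing of C1 with C8 and C6 with C5 would be mismatched and should raise the barrier. The forecaster expected that each endo path would have the lower barrier of its pair through contact between the nitro group and the developing pi system. The forecaster judged that the regiochemical effect would outweigh the endo-exo effect. The forecaster expected that the barriers would rise from endo para through exo para and endo meta to exo meta.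

The level is ωB97M-V/def2-TZVP//B3LYP-D3(BJ)/def2-SVP in the gas phase and the energies are given in electronic energy, unless something else is named; a barrier is counted from the separated molecules. Now the four barriers: the blind forecast that the barriers would rise in the order the endo para path, the exo para path, the endo meta path and the exo meta path holds: in rising order of the barrier in electronic energy above the separated molecules at ωB97M-V/def2-TZVP//B3LYP-D3(BJ)/def2-SVP in the gas phase: the endo para path, 13.3 kcal/mol; the exo para path, 15.6 kcal/mol; the endo meta path, 16.7 kcal/mol; the exo meta path, 17.9 kcal/mol.

Before we talk about how far each bond has come, we need one convention: bond orders are Wiberg bond orders in the IAO basis, at B3LYP-D3(BJ)/def2-SVP.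

Take the exo meta path to begin with. Its saddle point has lengths of 2.08 Å for C6-C5 and 2.41 Å for C1-C8 at the transition state of the exo meta path, and the two forming bonds have made 36% of their change in bond order on average.

The endo meta path shows lengths of 2.09 Å for C6-C5 and 2.40 Å for C1-C8 at the transition state of the endo meta path, and the two forming bonds have made 34% of their change in bond order on average. We can add that C6-C5 is further along than C1-C8 at the transition state of the endo meta path.

Over on the para side, the exo para path comes to lengths of 2.61 Å for C6-C8 and 2.01 Å for C1-C5 at the transition state of the exo para path, and the two forming bonds have made 34% of their change in bond order on average. At the transition state of the exo para path, C6-C8 is less advanced than C1-C5.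

The endo para path has lengths of 2.75 Å for C6-C8 and 2.08 Å for C1-C5 at the transition state of the endo para path, and the two forming bonds have made 28% of their change in bond order on average. At the transition state of the endo para path, C6-C8 is less advanced than C1-C5.

Now the two para paths as a pair: the endo para path is favoured over the exo para path, of the paths computed. For the same pair, the barrier in electronic energy above the separated molecules at ωB97M-V/def2-TZVP//B3LYP-D3(BJ)/def2-SVP in the gas phase of the exo para path lies 2.3 kcal/mol above that of the endo para path.

What sets the four saddle points apart in shape? We can ask how evenly the two new bonds have come along: in rising order of the synchronicity at the transition state: the endo para path, 0.46; the exo para path, 0.55; the endo meta path, 0.74, and the exo meta path, 0.77, about the same. And where on the path do the saddle points sit? The transition state is early in all four paths.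

Now the product side of each path: in rising order of the reaction energy in electronic energy between the separate, relaxed molecules of the two sides at ωB97M-V/def2-TZVP//B3LYP-D3(BJ)/def2-SVP in the gas phase: the exo para path, -51.5 kcal/mol, and the endo para path, -51.2 kcal/mol, and the endo meta path, -51.1 kcal/mol, and the exo meta path, -51.1 kcal/mol, about the same.

One more look at the same four saddle points. The endo para path shows a barrier on the endo para path of 4.7 kcal/mol in electronic energy above the separated molecules at B3LYP-D3(BJ)/def2-SVP in the gas phase. The exo para path has a barrier on the exo para path of 7.7 kcal/mol in electronic energy above the separated molecules at B3LYP-D3(BJ)/def2-SVP in the gas phase. The endo meta path comes to a barrier on the endo meta path of 8.0 kcal/mol in electronic energy above the separated molecules at B3LYP-D3(BJ)/def2-SVP in the gas phase. The exo meta path has a barrier on the exo meta path of 10.2 kcal/mol in electronic energy above the separated molecules at B3LYP-D3(BJ)/def2-SVP in the gas phase.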